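`[CH2:8]=[O+:5][O-:7].c1cc([CH:1]=[CH2:6])co1>>c1cc([C@@H:1]2[O:7][O:5][CH2:8][CH2:6]2)co1`

`[CH2:8]=[O+:5][O-:7].N#Cc1ccc([CH:1]=[CH2:6])cc1>>N#Cc1ccc([C@H:1]2[O:7][O:5][CH2:8][CH2:6]2)cc1`

Taken from left to right as drawn, the one reaction is a 1,3-dipolar cycloaddition of a carbonyl oxide to an alkene and so is the other.

The single change: the group on C1, a 3-furyl group in the 3-furyl member and a 4-cyanophenyl group in the 4-cyanophenyl member. Left-hand side of each member: two separate molecules. One is the carbonyl oxide, with its methylene carbon C8 double-bonded to O5, which has a positive formal charge, and O7 at the end with a negative formal charge. The other is the alkene, C1 double-bonded to the terminal methylene carbon C6. Right-hand side of each: one molecule, with a saturated five-membered ring holding two adjacent oxygens. Tracing that ring gives C1, O7, O5, C8, C6 and back to C1. Two bonds are new, alike in both members: C8-C6 forms, joining the two methylene carbons, and O7-C1 forms, joining the terminal oxygen to the carbon with the group. C8-O5 drops to a single bond, C6-C1 drops to a single bond, and the formal charges on O5 and O7 are gone. The group sits directly on C1 on both sides: an alkene carbon on the left, a ring carbon next to O7 on the right. Inside the 3-furyl group, the ring oxygen is one ring atom away from the carbon attached to C1. The cyano group is further off, across the benzene ring at the position opposite that attachment.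

The four reaction energies are electronic energies, computed for the gas phase; one definition serves both members: right-hand side less left-hand side, taken between the separate, relaxed molecules of the two sides; the structures of reactants and products were optimised once, at B3LYP-D3(BJ)/def2-SVP, and both levels use them; lower means further towards the negative; at 1.0 kcal/mol or less apart, two reaction energies are too close to call. At B3LYP-D3(BJ)/def2-SVP, -64.9 kcal/mol is computed as the reaction energy of the 3-furyl member, -65.8 kcal/mol as that of the 4-cyanophenyl member, 0.9 kcal/mol from each other: no lower member is named. At ωB97M-V/def2-TZVP the reaction energy of the 3-furyl member is -69.3 kcal/mol and that of the 4-cyanophenyl member -70.4 kcal/mol; the difference comes to 1.1 kcal/mol, and the lower value belongs to the 4-cyanophenyl member. Subtracting the 3-furyl member's reaction energy from the 4-cyanophenyl member's gives the energy of a formal exchange: the 4-cyanophenyl member's reaction forwards, the 3-furyl member's backwards. On going from B3LYP-D3(BJ)/def2-SVP to ωB97M-V/def2-TZVP the reaction energy of the 3-furyl member shifts by -4.4 kcal/mol, the one of the 4-cyanophenyl member by -4.6 kcal/mol; with its sign, the difference is -0.9 kcal/mol before and -1.1 kcal/mol after the change, 0.2 kcal/mol apart. For 196 pairs from 175 reactions of the class, this change of level shifts a reaction energy by 4.2 kcal/mol and the difference within a pair by 0.9 kcal/mol, median sizes; in eight pairs out of ten the difference changes by at most 1.5 kcal/mol; ranking is possible at B3LYP-D3(BJ)/def2-SVP for 136 pairs: at ωB97M-V/def2-TZVP the ranking comes out the same in 116, opposite in none, too close to call in 20; this pair was itself counted. In the case of one more pair from this class, take the difference at ωB97M-V/def2-TZVP to be its value at B3LYP-D3(BJ)/def2-SVP: within 1.5 kcal/mol of that value eight times out of ten; of the 136 ranked pairs the ranking survives in 116; single reaction energies are shifted at least twice as much, 4.2 kcal/mol against 0.9 kcal/mol in the median; the 1.5 kcal/mol reflects how the differences scatter, not how accurate either level is. In this pair the difference changes by 0.2 kcal/mol, within the rule's 1.5 kcal/mol; the call is too close at B3LYP-D3(BJ)/def2-SVP; at ωB97M-V/def2-TZVP the lower reaction energy belongs to the 4-cyanophenyl member.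

How often such an estimate holds was counted on some computed cases of the class; for further cases it may hold less often.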